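Which bonds have to be made and which broken, between which labelled atoms, in `C[C:5](=[O:8])[CH-:3][N+:2]#[C:6]c1ncco1>>C[c:5]1[o:8][c:6](-c2ncco2)[n:2][cH:3]1`, and what stands at those atoms on each side? As drawn, from left to right, this step is a ring closure of a C-acyl nitrile ylide to an oxazole. The one bond to be made is C6-O8, and the drawing has no bond that is broken outright. The reactant `C[C:5](=[O:8])[CH-:3][N+:2]#[C:6]c1ncco1` is neutral overall and carries two formal charges: N2 bears the positive charge, and C3, a carbon with one hydrogen, bears the negative charge. O8 is the carbonyl oxygen of an acetyl group, doubly bonded to C5, and the methyl group of that acetyl group stands on C5. N2 is triply bonded to C6, and C6 bears an oxazole ring as its substituent. O8 and C6 are the two ends of the open chain that the new bond joins. The product `C[c:5]1[cH:3][n:2][c:6](-c2ncco2)[o:8]1` has no formal charges and holds two oxazole rings of five members each, one of them new. In the new ring, C6-O8 is the closing bond, C5-O8 drops to a single bond, C3-C5 rises to a double bond, and C6-N2 drops from a triple to a double bond. Throughout this class one molecule becomes another; the geometries, the harmonic frequencies and the energies all come from one level, B3LYP-D3(BJ)/def2-SVP in the gas phase; a reaction energy here is the product side's energy less the reactant side's, taken between the reactant and the product, each at its lowest located minimum. This step's reaction energy: -40.5 kcal/mol in electronic energy, -38.1 kcal/mol with zero-point energy; the correction is +2.4 kcal/mol. Every vibration keeps some energy even at absolute zero, its zero-point energy, and the correction is the change of that energy; the number of molecules stays the same, so no free motion is traded for vibration: the correction comes from vibrations that have grown stiffer or softer. Over all 17,607 computed steps in which one molecule becomes another, whatever their class, none larger than 26 non-hydrogen atoms, the corrections have their median at 0.0 kcal/mol; -0.9 kcal/mol to +1.9 kcal/mol holds four in five; so the rule by the count of molecules reads, for a step of no known class: its electronic reaction energy unchanged, with 1.9 kcal/mol as the margin. +2.2 kcal/mol is the median correction of 54 counted steps of this one class; four in five of them lie from +1.8 kcal/mol to +2.5 kcal/mol; this step's own correction lies inside that range. To estimate the reaction energy with zero-point energy of a further step of this class, add 2.2 kcal/mol to its electronic reaction energy and allow a margin of 0.4 kcal/mol, and at least four in five of the counted corrections lie that near the median; it is the correction's spread that the margin measures: how accurate the reaction energy is at this level is another matter. Worked on this step, the rule by the count of molecules keeps -40.5 kcal/mol; the calculation has -38.1 kcal/mol; the two lie 2.4 kcal/mol apart, outside the count's margin of 1.9 kcal/mol. By the class's rule the estimate is -40.5 kcal/mol plus 2.2 kcal/mol, or -38.3 kcal/mol: a gap of 0.2 kcal/mol to the computed -38.1 kcal/mol, inside that rule's margin of 0.4 kcal/mol; of the two the class's rule lands nearer. B3LYP-D3(BJ)/def2-SVP puts this step's electronic reaction energy too high: on the same geometries ωB97M-V/def2-TZVP gives -48.4 kcal/mol.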